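Given the step `CC(C)C[C@@H:4]1[CH:5]=[C:3](C(F)(F)F)[O:6]1>>CC(C)C/[CH:4]=[CH:5]/[C:3](C(F)(F)F)=[O:6]`, how long is the breaking bond at the transition state, and how high does that point lie?

As drawn, from left to right, this step is a four-electron ring opening of a 2H-oxete.

The answer starts from the drawn reactant. It is a four-membered ring of O6, C3, C5 and C4. C4 carries one hydrogen and the isobutyl group, C5 carries one hydrogen, and C3 carries the trifluoromethyl group. C3-C5 is the double bond of the ring, and O6 is joined to both C3 and C4. The product is an open chain with the trifluoromethyl group on a carbonyl carbon, C3, and with a trans double bond between C4 and C5. To get there, O6-C4 breaks. O6-C3 rises to a double bond, C5-C4 rises to a double bond, and C3-C5 drops to a single bond.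

The drawings leave several questions open. How far does O6 move away from C4? How far have the other ring bonds changed at that point? Which end of the breaking bond takes up charge? Does the path pass through an intermediate?

Begin with the distance. The optimised reactant has O6-C4 at 1.49 Å at the reactant end of the path, and the saddle point has O6-C4 at 2.02 Å at the transition state.

The bond orders are of Wiberg's kind, in the IAO basis and the charges are IAO charges, at B3LYP-D3(BJ)/def2-SVP. The saddle point carries O6-C4 with a bond order of 0.48 at the transition state, and O6-C4 stands at 50% of its change in bond order. What of the remaining ring bonds? Here the structure holds O6-C3 with a bond order of 1.35, C5-C4 with a bond order of 1.22 and C3-C5 with a bond order of 1.51.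

Where does this structure stand between reactant and product? The transition state is central. As for an intermediate, the path runs in one stage.

Next comes the charge at the two ends of the breaking bond. The calculation places a charge of -0.38 e on O6 at the reactant end of the path and a charge of -0.44 e on O6 at the transition state. Its values for the carbon end are a charge of 0.12 e on C4 at the reactant end of the path and a charge of 0.13 e on C4 at the transition state.

Now the energy. The setting, unless another is named: electronic energy, ωB97M-V/def2-TZVP//B3LYP-D3(BJ)/def2-SVP, the gas phase, with a barrier measured from the minimum at the reactant end of the path. The climb to the saddle point comes out as a 24.1 kcal/mol barrier above the minimum at the reactant end of the path, in electronic energy at ωB97M-V/def2-TZVP//B3LYP-D3(BJ)/def2-SVP in the gas phase.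

Where does the step end? For the open-chain product, the computed result is a reaction energy of -24.8 kcal/mol between the minima at the two ends of the path, in electronic energy at ωB97M-V/def2-TZVP//B3LYP-D3(BJ)/def2-SVP in the gas phase.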